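`C[B:8](C)[O:7][CH:2]=[CH2:4].COC(=O)OC[CH:5]=[O:9]>>COC(=O)OC[C@H:5]([CH2:4][CH:2]=[O:7])[O:9][B:8](C)C`

`C[B:8](C)[O:7][CH:2]=[CH2:4].c1cc(C[CH:5]=[O:9])co1>>C[B:8](C)[O:9][C@H:5](Cc1ccoc1)[CH2:4][CH:2]=[O:7]`

One class holds both reactions shown: taken from left to right as drawn, either one is an aldol addition of a boron enolate to an aldehyde over a ring of six in which boron passes from the enolate's oxygen to the aldehyde's.

The enolate partner is the same in both reactions: `[CH2:4]=[CH:2][O:7][B:8](C)C`, with O7 on C2, B8 and its two methyl groups on O7, and C4 as the methylene end of the carbon-carbon double bond. The other molecule on the left-hand side is an aldehyde in each case, with C5 as its carbonyl carbon and O9 as its carbonyl oxygen. The right-hand side of each reaction is one molecule, with a new aldehyde carbonyl made up of C2 and O7, and with B8 on O9. The right-hand side has two bonds that the left-hand side lacks, C4-C5 and B8-O9, and O7-B8 is gone. C2-O7 rises to a double bond, C4-C2 drops to a single bond and O9-C5 drops to a single bond.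

One group differs between the two reactions. In the methoxycarbonyloxy member, C5 carries a methylene carbon, and that carbon carries the methoxycarbonyloxy group through its oxygen. In the 3-furyl member, the methylene carbon on C5 carries the 3-furyl group, a five-membered ring with one oxygen, through a ring carbon. On both sides of each reaction the group stands on that methylene, next to C5, and so further off than any atom whose bonds change.

Structures are not part of the comparison: reactants and products are the gas-phase ones in both media; a reaction energy is, for both members, the difference between the separate, relaxed molecules of the two sides, left-hand side subtracted from right-hand side; neither the kind of energy nor the level changes: each number is an electronic reaction energy at B3LYP-D3(BJ)/def2-SVP; which member has the lower, that is the more negative, reaction energy is said only for differences above 1.0 kcal/mol.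

In the gas phase, -32.3 kcal/mol is computed as the reaction energy of the methoxycarbonyloxy member, -30.5 kcal/mol as that of the 3-furyl member; the methoxycarbonyloxy member's reaction energy is the lower of the two, by 1.8 kcal/mol.

The methoxycarbonyloxy member has a reaction energy of -29.4 kcal/mol in a conductor-like polarizable continuum model of acetonitrile, the 3-furyl member one of -29.7 kcal/mol; with a difference of 0.3 kcal/mol no lower member is named.

The difference, the 3-furyl member's reaction energy less the methoxycarbonyloxy member's, is itself a reaction energy: that of a formal exchange, the 3-furyl member's reaction run forwards and the methoxycarbonyloxy member's run backwards.

The methoxycarbonyloxy member's reaction energy shifts by +2.9 kcal/mol between the gas phase and the conductor-like model of acetonitrile; the 3-furyl member's shifts by +0.8 kcal/mol; that takes the difference from +1.8 kcal/mol to -0.3 kcal/mol: a change of 2.1 kcal/mol.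

In this class, where 43 pairs of 38 reactions are counted, signs aside, the median is 0.8 kcal/mol for a reaction energy's shift and 0.5 kcal/mol for a difference's change, and 1.0 kcal/mol bounds the change in eight pairs out of ten; a lower member can be named in the gas phase in 29 pairs: in the conductor-like model of acetonitrile the same member is lower in 27, the other in none, and the call is too close in 2; the pairs counted for the class include this pair.

In the case of one more pair from this class, the difference in the conductor-like model of acetonitrile can be put equal to the one in the gas phase, a rule that is off by 1.0 kcal/mol or less eight times out of ten; in 27 of the 29 ranked pairs the lower member stays the same; a difference changes by 0.5 kcal/mol in the median, a reaction energy on its own shifts by 0.8 kcal/mol: more, though not twice as much; the counts compare one setting with the other and give no verdict on the continuum model.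

In this pair the difference changes by 2.1 kcal/mol, outside the rule's 1.0 kcal/mol; the ranking that can be given in the gas phase, with the methoxycarbonyloxy member lower, is too close to call in the conductor-like model of acetonitrile.

How often such an estimate holds was counted on some computed cases of the class; for further cases it may hold less often.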